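How high is the barrier to turning the amide group in each of these molecules? An exam answer starts from the drawings, so take compound P, `c1(-c2c(c(ccc2)OC)F)ccc[c:2]([NH:1][C:6](=[O:3])c2cn3CCNCc3[n:4]2)c1C#N`, and compound Q, `[O:9]=[C:10]([CH:7]1CCCC[CH2:11]1)[NH:14][c:8]1nn2c([n:12]1)ccc(c2)-c1cc(c(cc1)O)OC`. Each shows a rotation around the bond from carbon to nitrogen of an N-aryl amide. In both drawings the amide nitrogen holds one hydrogen and one aromatic ring carbon, and the carbonyl carbon holds one further carbon. The neural network potential OrbMol v2 yielded both energies and geometries. At the moving part the partners differ. In compound P, C2 belongs to a benzene ring and stands beside a ring carbon carrying a nitrile group, while C6 carries a five-membered aromatic ring in which N4 is bonded to the attached carbon. In compound Q, C8 belongs to a five-membered aromatic ring with a ring nitrogen on each side, N12 being one of them, while C10 carries C7 of a saturated six-membered carbon ring. These molecules differ in more than the groups next to the axis. Further out, compound P carries a fluorinated methoxyphenyl ring on its benzene ring and a saturated nitrogen ring fused to its five-membered ring, whereas compound Q carries a hydroxy methoxyphenyl ring on its fused aromatic pair.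

Compound P comes first. C2 and H1 of compound P trade places: C2 is on the side of O3 in the starting form, H1 in the final form. C6-N1 of compound P moves from 1.37 Å through 1.45 Å at the top of the barrier to 1.38 Å. In the starting form the distance H1···N4 of compound P is 2.2 Å, at the top of the barrier 2.8 Å, in the final form 3.9 Å. The group joined through C2-N1 of compound P turns as well.

Compound Q comes second. In the starting form C8 of compound Q stands on the side of O9, and in the final form H14 does. In the starting form C10-N14 of compound Q is 1.38 Å, at the top of the barrier 1.46 Å, in the final form 1.39 Å. The sum of the three bond angles at N14 of compound Q is 360° in the starting form, about 340° at the top of the barrier and 360° in the final form. At the top of the barrier C8 and H14 of compound Q straddle the carbonyl plane and lean toward O9. The group joined through C10-C7 of compound Q turns as well. The torsion N14-C10-C7-C11 of compound Q moves from about 145° through 173° at the top of the barrier to about -70°.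

OrbMol v2 imitates ωB97M-V with def2-TZVPD. The energies now complete the answer. Gas-phase electronic energy is meant, measured from the starting form. The calculation finds a barrier of 16.2 kcal/mol for compound P and a 10.3 kcal/mol barrier for compound Q. A single starting conformer stands behind each barrier. The end of compound P lies 8.9 kcal/mol above the start. Each molecule has one located saddle point here, and others may exist. Counted from the start, the final form of compound Q is 1.0 kcal/mol higher. The barrier of compound P is 5.9 kcal/mol higher than that of compound Q.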